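At the reactant end of the path, before any bond has started to change, there is a single molecule, `FC(F)(F)[C:1]1=[CH:9][C@H:8]2O[C@@H:2]1[CH:6]=[CH:3]2`. What is in it? C1 and C9 share a double bond, and so do C3 and C6. C8 and C2 are the two bridgehead carbons, and an oxygen bridges them. The six carbons C1, C9, C8, C3, C6 and C2 make up one ring, and the oxygen spans that ring, giving two rings of five atoms that share the oxygen and both bridgeheads.

What does the path connect this molecule to? The reaction as drawn is `FC(F)(F)[C:1]1=[CH:9][C@H:8]2O[C@@H:2]1[CH:6]=[CH:3]2>>FC(F)(F)[C:1]#[CH:9].o1[cH:8][cH:3][cH:6][cH:2]1`. One molecule goes to two.

As drawn, from left to right, this step is a retro-Diels-Alder loss of an alkyne from a 7-oxanorbornadiene to a furan.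

Which bonds break? There are two, C8-C9 and C2-C1. These are the single bonds that tie the C1 and C9 pair to the two bridgeheads. With both gone, C1 and C9 leave as the alkyne `C#CC(F)(F)F`, and the remaining five ring atoms stay as furan `c1ccoc1`. No bond forms between atoms that are apart in the reactant.

What becomes of the bonds that stay? C1-C9 rises from a double to a triple bond. C8-C3 and C6-C2, single bonds in the reactant, gain double-bond character in the furan ring. C3-C6, the double bond of the reactant, becomes the ring bond opposite the oxygen and loses double-bond character. The oxygen keeps its bonds to C8 and C2, and in furan it stands between those two carbons.

What sits on the reacting atoms? C1 bears the trifluoromethyl group, the one substituent in the molecule apart from hydrogen. C9 bears a hydrogen, and the alkyne therefore has the trifluoromethyl group at one end and a hydrogen at the other. C8 and C2 each bear a hydrogen and the bridging oxygen, and C3 and C6 bear one hydrogen each.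

Do the two breaking bonds differ as drawn? They do. C2-C1 ends at the carbon with the trifluoromethyl group, and C8-C9 ends at the carbon with the hydrogen.

How far a bond has come means the share that it has made of its change in Wiberg bond order between the path's two ends; energies are electronic, at B3LYP-D3(BJ)/def2-SVP, in the gas phase, counted from the minimum at the reactant end of the path. 35.4 kcal/mol is the barrier, +14.6 kcal/mol the reaction energy. At the saddle point C8-C9 measures 2.18 Å (bond order 0.39) and C2-C1 measures 2.14 Å (bond order 0.38).

At the saddle point the two breaking bonds have come 61% of their way on the mean; its class, 90 steps computed alike, has a median of 60%, with eight of ten from 59% to 62%: this step lies at the upper edge of that span, within a point of its end. Halved at the median of their reaction energies, +11.2 kcal/mol, these steps show a median of 60% at the saddle points of the less uphill half and of 61% in the other half: within a point of each other: in this class the two halves do not part; this step is of the more uphill half. Beside two other classes computed alike, from the most downhill on, each with its median reaction energy and the median of how far the bonds have come at its saddle points: a 1,3-dipolar cycloaddition of a nitrone to an alkyne, 223 steps: -43.3 kcal/mol, 31%; a Wolff rearrangement, 90 steps: -23.2 kcal/mol, 40%; this step's class, 90 steps: +11.2 kcal/mol, 60%. On a next step of this step's class allow for 2 points to either side of the class's median: eight of ten or more of its steps lie within that. At the more reliable ωB97M-V/def2-TZVP the median reaction energy for the Wolff rearrangement would be about -33 kcal/mol in place of -23.2 kcal/mol.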